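Notes for later. Start at the reactant end, with the two molecules apart and each as drawn: `C=C/[CH:9]=[N+:3](/C)[O-:2].C[C:8](C)=[CH:5]C(=O)C(F)(F)F>>C=C[C@H:9]1[N:3](C)[O:2][C:8](C)(C)[C@@H:5]1C(=O)C(F)(F)F`

The step drawn here, read from left to right, is a 1,3-dipolar cycloaddition of a nitrone to an alkene.

Read the left side first. C9 carries one hydrogen and a vinyl group and is double-bonded to N3. N3 carries a methyl group and a positive formal charge, and it is bonded to O2, which carries a negative formal charge. In the other molecule, C8 holds two methyl groups and is double-bonded to C5, and C5 holds one hydrogen and the trifluoroacetyl group.

Now the right side. Two bonds form: C9-C5 and O2-C8. C9-N3 drops to a single bond, and C5-C8 drops to a single bond. The drawing pairs O2 with the carbon that holds the two methyl groups, and C9 with the carbon that holds the trifluoroacetyl group. The product has a five-membered ring, running N3, O2, C8, C5, C9 and back to N3. The formal charges on N3 and O2 are gone there. The vinyl group on C9 and the carbonyl group on C5 are drawn alike on both sides.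

This path runs through an endo transition state, in which the carbonyl of the trifluoroacetyl group lies s-cis to the C5-C8 double bond and the reacting atoms form a ring of five atoms.

Conventions for the numbers: the setting, unless another is named: electronic energy, B3LYP-D3(BJ)/def2-SVP, the gas phase, with a barrier measured from the complex of the two partners. Also, bond orders are Wiberg bond orders in the IAO basis and charges are IAO charges.

Look at the two gaps that have to close, C9 to C5 and O2 to C8: the point at 4% of the stretch of the path in which the bonds change has an electronic energy at B3LYP-D3(BJ)/def2-SVP in the gas phase of 4.0 kcal/mol above the complex of the two partners, with 2.89 Å for C9-C5 (bond order 0.03), 2.37 Å for O2-C8 (0.10).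

Where does the transition state lie? The transition state comes at 55% of the stretch of the path in which the bonds change. Judged by how far the bond changes have come at the transition state, 49% on average (under 40% early, over 60% late), the transition state is central; the per cent of the stretch says where it lies on the way, which is another measure.

How high is it? In the calculation the climb comes out as a barrier that comes to 16.0 kcal/mol above the complex of the two partners, in electronic energy at B3LYP-D3(BJ)/def2-SVP in the gas phase. Beside it stands a barrier that comes to 14.7 kcal/mol above the complex of the two partners, in electronic energy at ωB97M-V/def2-TZVP//B3LYP-D3(BJ)/def2-SVP in the gas phase.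

Which of the two new bonds has come further at that saddle point? O2-C8 is further along than C9-C5 at the transition state.

And do C9-C5 and O2-C8 change together or one after the other? Along the path O2-C8 changes before C9-C5. O2-C8 has made half of its change by 43% of the stretch of the path in which the bonds change, and C9-C5 has made half of its change by 70% of that stretch. Along the path the bonds change in one stage.

Now C9-C5 and O2-C8 once more, at the last point worth noting: the point at 99% of the stretch of the path in which the bonds change has an electronic energy at B3LYP-D3(BJ)/def2-SVP in the gas phase of 1.5 kcal/mol above the complex of the two partners, with 1.63 Å for C9-C5 (bond order 0.86), 1.47 Å for O2-C8 (0.89).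

At 99% of that stretch the path is not yet at its end: the energy there lies 5.5 kcal/mol above the minimum at the product end of the path. The calculation gives a reaction energy that comes to -4.0 kcal/mol between the minima at the two ends of the path, in electronic energy at B3LYP-D3(BJ)/def2-SVP in the gas phase. This step's reaction energy is better taken from ωB97M-V/def2-TZVP, which on the same geometries gives -15.1 kcal/mol.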